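Student: When somebody quotes the barrier of this cycloaddition, which number do they mean?

Tutor: Look at the structures before any number. The diene `[CH2:6]=[CH:8]/[CH:3]=[CH:4]\OC` carries a methoxy group on C4, and its other end, C6, is a plain methylene. In the alkene `N#C/[CH:1]=[CH:5]/Cl` the cyano group stands on C1 and the chlorine on C5. Two bonds form, C6-C1 and C4-C5, and the reacting atoms close a ring of six at an endo transition state. In the product `CO[C@H]1C=CC[C@H](C#N)[C@H]1Cl` the methoxy carbon is joined to the chlorine carbon.

From these structures alone a forecaster made two guesses. The forecaster reasoned that the methoxy group pushes electrons into the diene while the cyano group should pull them out of the alkene. It reasoned that such a pairing would ease the climb compared with unsubstituted partners, but it thought both groups only moderate in their effect. For the reaction energy the forecaster argued that trading two pi bonds for two sigma bonds should release a lot of energy. It expected the lost conjugation of the methoxy diene to take some of that back.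

Now a convention is needed: the level is ωB97M-V/def2-TZVP//B3LYP-D3(BJ)/def2-SVP in the gas phase and the energies are given in electronic energy, unless something else is named; a barrier is counted from the separated molecules. For the saddle point the calculation gives a barrier in electronic energy above the separated molecules at ωB97M-V/def2-TZVP//B3LYP-D3(BJ)/def2-SVP in the gas phase that comes to 24.7 kcal/mol. The blind forecast of 16.0 kcal/mol for the barrier in electronic energy above the separated molecules at ωB97M-V/def2-TZVP//B3LYP-D3(BJ)/def2-SVP in the gas phase was 8.7 kcal/mol too low. The other side of the step comes out as a -44.9 kcal/mol reaction energy in electronic energy between the separate, relaxed molecules of the two sides at ωB97M-V/def2-TZVP//B3LYP-D3(BJ)/def2-SVP in the gas phase. On that quantity, the blind forecast of -38.0 kcal/mol for the reaction energy in electronic energy between the separate, relaxed molecules of the two sides at ωB97M-V/def2-TZVP//B3LYP-D3(BJ)/def2-SVP in the gas phase was 6.9 kcal/mol too high.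

The starting point of the count is one thing that can be changed. The two partners form a complex, and from there the same saddle point shows a barrier in electronic energy above the complex of the two partners at ωB97M-V/def2-TZVP//B3LYP-D3(BJ)/def2-SVP in the gas phase that comes to 28.5 kcal/mol. At the level of the geometry, counted from the complex of the two partners the barrier in electronic energy at B3LYP-D3(BJ)/def2-SVP in the gas phase is 5.6 kcal/mol higher than counted from the separated molecules. One caution: in a basis of this size each partner borrows the other's basis functions once the two are close, which lowers the complex and the transition state by a few kcal/mol against the separated molecules (basis-set superposition).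

The other thing is the level of theory. Side by side, on the geometries optimised at B3LYP-D3(BJ)/def2-SVP, the saddle point's and those of the minima on both sides, the barrier in electronic energy above the separated molecules in the gas phase comes to 18.4 kcal/mol at B3LYP-D3(BJ)/def2-SVP, 18.1 kcal/mol at B3LYP-D3(BJ)/6-31G(d), 23.9 kcal/mol at M06-2X/def2-TZVP, 27.3 kcal/mol at ωB97X-D/def2-TZVP and 24.7 kcal/mol at ωB97M-V/def2-TZVP. Against the geometry's own level, going from B3LYP-D3(BJ)/def2-SVP to B3LYP-D3(BJ)/6-31G(d)//B3LYP-D3(BJ)/def2-SVP, in electronic energy in the gas phase, moves the barrier, counted from the separated molecules, by 0.3 kcal/mol, which counts as about the same. Next, going from B3LYP-D3(BJ)/def2-SVP to M06-2X/def2-TZVP//B3LYP-D3(BJ)/def2-SVP, in electronic energy in the gas phase, raises the barrier, counted from the separated molecules, by 5.5 kcal/mol. Finally, going from B3LYP-D3(BJ)/def2-SVP to ωB97X-D/def2-TZVP//B3LYP-D3(BJ)/def2-SVP, in electronic energy in the gas phase, raises the barrier, counted from the separated molecules, by 8.8 kcal/mol.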